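Two bonds have to be made in `Br[C:1]#[N+:6][O-:2].COC(=O)[C:5](C(F)(F)F)=[O:9]>>COC(=O)[C@:5]1(C(F)(F)F)[O:2][N:6]=[C:1](Br)[O:9]1`: C1-O9 and O2-C5. The step drawn here, read from left to right, is a 1,3-dipolar cycloaddition of a nitrile oxide to a carbonyl group. The left side holds two separate molecules. One is bromonitrile oxide, an open chain in which bromine stands on C1, C1 is triply bonded to N6, and N6 bears O2, with a formal plus charge on N6 and a formal minus charge on O2. The other is methyl trifluoropyruvate, in which the ketone carbon C5 is doubly bonded to O9 and carries a trifluoromethyl group and a methyl ester group. The right side holds one neutral molecule, a five-membered ring that runs from C5 through O2, N6, C1 and O9 and back to C5. The new bond C1-O9 joins the carbon of the nitrile oxide to the ketone oxygen, and the new bond O2-C5 joins the oxide oxygen to the ketone carbon. No pair of atoms bonded on the left comes apart. The triple bond C1-N6 appears as the double bond of the ring, and O9-C5 drops to a single bond. The formal charges on N6 and O2 are absent from the product. In the ring, C5 carries four different groups and is a stereocentre, drawn with one configuration. The class is one in which two molecules become one; a single level serves throughout, B3LYP-D3(BJ)/def2-SVP in the gas phase, for geometries and harmonic frequencies too; each reaction energy is the difference between the separate, relaxed molecules of the two sides: what the product side has, less what the reactant side has; each species counts as an ideal gas at 1 atm, 298.15 K; what is called the entropy term is minus the temperature times the change of entropy: plus where entropy is lost, minus where it is gained. The electronic reaction energy of this step, -38.6 kcal/mol, becomes -22.2 kcal/mol in free energy: the correction amounts to +16.4 kcal/mol. The entropy term alone comes to +15.0 kcal/mol: the product is one molecule where two moved and turned freely, and that motion is now vibration; beside the entropy term stands +1.4 kcal/mol of zero-point energy and thermal enthalpy. Over all 30,148 computed steps in which two molecules become one, whatever their class, none larger than 28 non-hydrogen atoms, the corrections have their median at +18.1 kcal/mol; +16.0 kcal/mol to +19.8 kcal/mol holds four in five; without a class to go by, the rule by the count of molecules gives the estimate: the electronic reaction energy plus 18.1 kcal/mol, with a margin of 2.1 kcal/mol. That count is mostly of cycloadditions, though, and a whole class of any kind can lie outside its margin, often at about 15 kcal/mol. In this one class 75 steps are counted: median correction +17.4 kcal/mol, four fifths of them between +16.2 kcal/mol and +18.4 kcal/mol; this step's own correction lies inside that range. The class's rule gives a further step's reaction energy in free energy as its electronic reaction energy plus 17.4 kcal/mol, and its margin is 1.2 kcal/mol (how far that range reaches from its median: at least four in five of the counted steps stay within that margin); the two margins come from how far the corrections scatter; the error of the level itself is in neither. The rule by the count of molecules, worked on this step, gives -20.5 kcal/mol where the calculation has -22.2 kcal/mol: 1.7 kcal/mol apart, inside that rule's margin of 2.1 kcal/mol. The class's rule yields -38.6 kcal/mol plus 17.4 kcal/mol, that is -21.2 kcal/mol, and leaves 1.0 kcal/mol to the computed -22.2 kcal/mol: inside the class's margin of 1.2 kcal/mol; here the class's rule comes nearer. With the geometries unchanged, a better level, ωB97M-V/def2-TZVP, gives this step an electronic reaction energy of -46.8 kcal/mol.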